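`O=[C:6]=[C:4](Cl)Cl.[CH:2]#[CH:1]`

Two chlorine atoms sit on C4 of the ketene `O=[C:6]=[C:4](Cl)Cl`, and C4 is joined by a double bond to C6, which carries the oxygen through a second double bond. The other molecule is the alkyne `[CH:2]#[CH:1]`, with one hydrogen on C1, one on C2 and no other group. The reaction as drawn is `O=[C:6]=[C:4](Cl)Cl.[CH:2]#[CH:1]>>O=[C:6]1[C:4](Cl)(Cl)[CH:1]=[CH:2]1`. The step drawn here, read from left to right, is a [2+2] cycloaddition of a ketene with an alkyne to a cyclobutenone.

Four carbons take part, two from each molecule. C4 carries no hydrogen: its two chlorine atoms and its double bond to C6 fill its valence. C6 has two double bonds, one to C4 and one to the oxygen, and no other substituent. C1 and C2 are joined by a triple bond. No group on the alkyne tells its two ends apart, and only the labels show which carbon pairs with which: C1 with C4, C2 with C6.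

Two bonds form in this step. The new bond C4-C1 joins the chlorine-bearing carbon of the ketene to one alkyne carbon, and the new bond C6-C2 joins the carbonyl carbon to the other. C4-C6 drops to a single bond. C2-C1, a triple bond in the alkyne, is drawn as a double bond in the product. The carbon-oxygen double bond and both carbon-chlorine bonds are drawn alike on the two sides of the arrow.

The product has a new four-membered ring. In it C4 bears two chlorine atoms and two ring bonds, C6 is a ring ketone carbon, and C1 and C2 form the ring's alkene, each with its hydrogen.

Barriers from the separated molecules, in electronic energy, in the gas phase, on geometries optimised at B3LYP-D3(BJ)/def2-SVP. +2.2 kcal/mol: by so much this step's barrier moves from B3LYP-D3(BJ)/def2-SVP, 15.6 kcal/mol, to B3LYP-D3(BJ)/def2-TZVP, 17.8 kcal/mol. Over 33 steps of the class, computed alike, that change has a median of +2.9 kcal/mol; its middle eight tenths run from +2.2 kcal/mol to +3.8 kcal/mol: this step lies at the lower edge of that span. Add the class's median to a barrier at B3LYP-D3(BJ)/def2-SVP: in eight of ten or more of these steps the sum lay within 0.9 kcal/mol of the barrier at B3LYP-D3(BJ)/def2-TZVP; on a next step of the class allow for as much. On this step itself 15.6 kcal/mol with the median added gives 18.5 kcal/mol, 0.7 kcal/mol from the 17.8 kcal/mol at B3LYP-D3(BJ)/def2-TZVP: within that allowance; taken as it is, the barrier at B3LYP-D3(BJ)/def2-SVP misses that at B3LYP-D3(BJ)/def2-TZVP by 2.2 kcal/mol; this step is itself among the 33 steps counted.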